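Student: When somebody quotes a barrier for this rearrangement, how does that number depend on the level that was used?

Tutor: Begin with the ring of atoms in which the bonds change. In `CO[C@@H:7]([CH2:5][CH:4]=[CH2:9])[CH:1]=[CH2:8]` the six carbons C8, C1, C7, C5, C4 and C9 make an open chain, with a double bond at each end and the methoxy group on C7. At the saddle point these reacting atoms form a ring of six, and its shape is a boat. Read the changes off the drawn structures. C9-C8 forms between the two methylene ends. C5-C7 breaks in the middle of the chain. C4-C5 rises to a double bond and so does C7-C1. C9-C4 drops to a single bond, and so does C1-C8. What comes out is `CO/[CH:7]=[CH:1]\[CH2:8][CH2:9][CH:4]=[CH2:5]`, with the methoxy group now on a double bond.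

The saddle point and the minima on both sides were optimised at B3LYP-D3(BJ)/def2-SVP; each other level is a single point on those structures. How high is the barrier, and what does each change of level do to it? One convention comes ahead of any energy: unless something else is named, an energy here is an electronic energy at B3LYP-D3(BJ)/def2-SVP in the gas phase, and a barrier is counted from the reactant at its lowest located minimum.

Take the shifts in turn, beginning with the same method and the other basis set. In the calculation, going from B3LYP-D3(BJ)/def2-SVP to B3LYP-D3(BJ)/def2-TZVP//B3LYP-D3(BJ)/def2-SVP, in electronic energy in the gas phase, moves the barrier, counted from the reactant at its lowest located minimum, by 0.5 kcal/mol, which counts as about the same. Next comes the level built on another method, where going from B3LYP-D3(BJ)/def2-SVP to M06-2X/6-311+G(d,p)//B3LYP-D3(BJ)/def2-SVP, in electronic energy in the gas phase, raises the barrier, counted from the reactant at its lowest located minimum, by 6.0 kcal/mol. For the remaining level, going from B3LYP-D3(BJ)/def2-SVP to ωB97X-D/6-311+G(d,p)//B3LYP-D3(BJ)/def2-SVP, in electronic energy in the gas phase, raises the barrier, counted from the reactant at its lowest located minimum, by 8.3 kcal/mol.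

Now the barriers themselves, in the same order of levels: the barrier in electronic energy above the reactant at its lowest located minimum in the gas phase, always with the saddle point and the minima on both sides as optimised at B3LYP-D3(BJ)/def2-SVP, comes to 38.5 kcal/mol at B3LYP-D3(BJ)/def2-SVP, 38.1 kcal/mol at B3LYP-D3(BJ)/def2-TZVP, 44.5 kcal/mol at M06-2X/6-311+G(d,p) and 46.8 kcal/mol at ωB97X-D/6-311+G(d,p).

What about the energy of the whole reaction? The geometry's own level yields a reaction energy in electronic energy between the separate, relaxed molecules of the two sides at B3LYP-D3(BJ)/def2-SVP in the gas phase that comes to -3.1 kcal/mol. With the other basis set the computed result is a reaction energy in electronic energy between the separate, relaxed molecules of the two sides at B3LYP-D3(BJ)/def2-TZVP//B3LYP-D3(BJ)/def2-SVP in the gas phase that comes to -2.1 kcal/mol. The third level has a reaction energy in electronic energy between the separate, relaxed molecules of the two sides at M06-2X/6-311+G(d,p)//B3LYP-D3(BJ)/def2-SVP in the gas phase that comes to -1.5 kcal/mol. The remaining level returns a reaction energy in electronic energy between the separate, relaxed molecules of the two sides at ωB97X-D/6-311+G(d,p)//B3LYP-D3(BJ)/def2-SVP in the gas phase that comes to -1.8 kcal/mol.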